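In `C/[CH:2]=[CH:5]\[CH2:7][B:4](C)C>>C[C@H:2]([CH:5]=[CH2:7])[B:4](C)C`, the bond B4-C2 has to be made and the bond B4-C7 has to be broken. These are the only two bonds that appear or vanish, and both stand at boron. B4 enters bonded to C7 and two methyl groups, and it leaves bonded to C2 and the same two methyl groups.

What becomes of the carbon chain between those two positions? On the left the double bond joins C2 and C5, and C7 is the methylene carbon that bears boron. On the right the double bond joins C5 and C7, and C7 is the methylene end of a vinyl group. C7-C5 rises to a double bond, and C5-C2 drops to a single bond.

Does anything else change place? Nothing does. C2 and C5 carry one hydrogen each on both sides, and C7 carries two on both sides. The methyl group on C2 stays there. B4 has no bond to C5 in either drawing. The step takes one molecule to one isomer of it, boron has three carbon neighbours on each side, and neither structure bears a formal charge.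

What does the drawing say about shape? On the left the methyl group on C2 and the carbon C7 stand on the same side of the double bond. On the right C2 bears four different groups: a hydrogen, a methyl group, the vinyl group and the dimethylboryl group. C2 is therefore a stereocentre, drawn as one configuration.

What does it cost to carry boron across the chain? No structure was relaxed in a solvent: each number there rests on single points at the gas-phase geometries and is set against the gas phase; energies are electronic, at B3LYP-D3(BJ)/def2-SVP, the barrier counted from the minimum at the reactant end of the path; 0.5 kcal/mol or less counts as about the same. For the passage of B4 from C7 to C2, the calculation finds a barrier of 17.2 kcal/mol in the gas phase.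

For acetonitrile, the conductor-like model lowers the barrier by 0.4 kcal/mol; SMD lowers it by 0.4 kcal/mol: both count as about the same as in the gas phase. For toluene, the conductor-like model lowers the barrier by 0.2 kcal/mol; SMD lowers it by 0.1 kcal/mol: both count as about the same as in the gas phase. Between the two solvents in the conductor-like model the barrier differs by 0.2 kcal/mol, which counts as about the same.

The charges are IAO charges. The labelled atoms are the boron B4 and the three chain carbons C2, C5 and C7, and at them B4-C2 forms, B4-C7 breaks, C7-C5 rises to a double bond and C5-C2 drops to a single bond. At the transition state the labelled atoms bear 0.29 e less charge, signs aside, than at the reactant end of the path. Of every 100 steps computed alike whose labelled atoms bear over 0.10 e less charge, signs aside, at the transition state, acetonitrile in the conductor-like model lowers the barrier in 31, leaves it about the same in 35 and raises it in 34: this step is one of the 35 with about the same barrier; in SMD acetonitrile leaves this step's barrier about the same.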